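`c1cc(cc2c1cc(cc2)N(C)C)C([C:1](CSc1ccccc1)=[CH2:8])=O.C[C:3](C)C`

The bonds to look at are C8-C3 and C8-C1, in the reaction on our board: `c1cc(cc2c1cc(cc2)N(C)C)C([C:1](CSc1ccccc1)=[CH2:8])=O.C[C:3](C)C>>S(C[C:1]([CH2:8][C:3](C)(C)C)C(=O)c1cc2ccc(cc2cc1)N(C)C)c1ccccc1`. C8-C3 forms, and C8-C1 falls to a single bond; nothing breaks. The change drawn is an attack of a carbon radical at the methylene end of an alkene that bears a carbonyl group.

Let us go round the reacting atoms in the substrate and the tert-butyl radical. C8 is the methylene end and carries two hydrogens. C1 carries the carbonyl group, which joins it to the naphthalene ring system with its dimethylamino group. C1 also carries a methylene group linked through sulfur to a phenyl ring. C3 carries three methyl groups. In the product as drawn, the radical centre is C1.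

We put our questions on the board. How close are C8 and C3 in the transition structure? How far has C8-C1 stretched there? How large is the barrier, and where does the step finish?

For the drawn double bond, the computation shows C8-C1 of length 1.33 Å at the start of the path. Now we come to the new bond, and the optimised structure has C8-C3 at 2.39 Å at the saddle and C8-C1 at 1.35 Å at the transition state. To compare, we write up C8-C3 at 1.56 Å at the path's end and C8-C1 at 1.49 Å at the path's end.

We turn to energies with one note: gas-phase free energy (low modes after Grimme, 298 K, 1 atm) is meant, counted from the complex of the two partners. The energies and geometries stem from OrbMol v2, a neural network potential. How high is the climb? The calculation finds a barrier of 4.4 kcal/mol. And the step as a whole comes out with a reaction energy of -23.0 kcal/mol between the minima at either end. A single arrangement and conformer of the partners was followed, and a lower one may exist. The potential was built to copy ωB97M-V/def2-TZVPD.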